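Two bonds have to be made in `CC(C)/[CH:3]=[S+:7]/[O-:4].C1CC([CH:2]=[CH2:9])C1>>CC(C)[C@@H:3]1[S:7][O:4][CH2:9][C@@H:2]1C1CCC1`: C3-C2 and O4-C9. C3-S7 drops to a single bond, and C2-C9 drops to a single bond.

The step drawn here, read from left to right, is a 1,3-dipolar cycloaddition of a sulfine (a thiocarbonyl oxide) to an alkene.

What do the two partners bring? In the sulfine, C3 carries the isopropyl group and is doubly bonded to S7, which bears a formal positive charge, while O4 bears a formal negative charge. In the alkene, C2 carries the cyclobutyl group and C9 is the methylene end. The product holds a new ring of five atoms, running through C3, S7, O4, C9 and C2, and the cyclobutyl ring of four atoms stays as drawn.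

What lies between the two sides? At the saddle point of this step the reacting atoms form a ring of five atoms, and the transition state is endo. That saddle point and the minima on both sides were optimised at B3LYP-D3(BJ)/def2-SVP. Every other level named here is a single point on those geometries.

What does each change of level do to the barrier, and how high is the barrier at each level? What follows is electronic energy at B3LYP-D3(BJ)/def2-SVP in the gas phase wherever nothing else is named, with each barrier counted from the separated molecules.

Start with what each change of level does to the barrier. Going from B3LYP-D3(BJ)/def2-SVP to B3LYP/6-31G(d)//B3LYP-D3(BJ)/def2-SVP, in electronic energy in the gas phase, raises the barrier, counted from the separated molecules, by 11.6 kcal/mol. For the next single point, going from B3LYP-D3(BJ)/def2-SVP to M06-2X/def2-TZVP//B3LYP-D3(BJ)/def2-SVP, in electronic energy in the gas phase, raises the barrier, counted from the separated molecules, by 10.8 kcal/mol. Then, for the third, going from B3LYP-D3(BJ)/def2-SVP to PBE0-D3(BJ)/def2-TZVP//B3LYP-D3(BJ)/def2-SVP, in electronic energy in the gas phase, raises the barrier, counted from the separated molecules, by 7.7 kcal/mol. Finally, going from B3LYP-D3(BJ)/def2-SVP to ωB97M-V/def2-TZVP//B3LYP-D3(BJ)/def2-SVP, in electronic energy in the gas phase, raises the barrier, counted from the separated molecules, by 11.1 kcal/mol.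

How high is the barrier itself, level by level? The starting value is a barrier of 10.8 kcal/mol in electronic energy above the separated molecules at B3LYP-D3(BJ)/def2-SVP in the gas phase. The first single point gives the saddle point a barrier of 22.3 kcal/mol in electronic energy above the separated molecules at B3LYP/6-31G(d)//B3LYP-D3(BJ)/def2-SVP in the gas phase. The second gives it a barrier of 21.5 kcal/mol in electronic energy above the separated molecules at M06-2X/def2-TZVP//B3LYP-D3(BJ)/def2-SVP in the gas phase. The third gives it a barrier of 18.4 kcal/mol in electronic energy above the separated molecules at PBE0-D3(BJ)/def2-TZVP//B3LYP-D3(BJ)/def2-SVP in the gas phase. The fourth gives it a barrier of 21.9 kcal/mol in electronic energy above the separated molecules at ωB97M-V/def2-TZVP//B3LYP-D3(BJ)/def2-SVP in the gas phase.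

Now the two ends of the step: what energy separates the product from the sulfine and the alkene? The starting value here is a -42.9 kcal/mol reaction energy in electronic energy between the separate, relaxed molecules of the two sides at B3LYP-D3(BJ)/def2-SVP in the gas phase. The first single point yields a -31.0 kcal/mol reaction energy in electronic energy between the separate, relaxed molecules of the two sides at B3LYP/6-31G(d)//B3LYP-D3(BJ)/def2-SVP in the gas phase. Next comes a -35.7 kcal/mol reaction energy in electronic energy between the separate, relaxed molecules of the two sides at M06-2X/def2-TZVP//B3LYP-D3(BJ)/def2-SVP in the gas phase. Then comes a -33.5 kcal/mol reaction energy in electronic energy between the separate, relaxed molecules of the two sides at PBE0-D3(BJ)/def2-TZVP//B3LYP-D3(BJ)/def2-SVP in the gas phase. The final single point yields a -34.5 kcal/mol reaction energy in electronic energy between the separate, relaxed molecules of the two sides at ωB97M-V/def2-TZVP//B3LYP-D3(BJ)/def2-SVP in the gas phase.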